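Notes to self, the step as drawn: `CCO[C:5]1=[C:7](C)[N:9](C)[C:6](=[O:10])[C:2]1=[O:4]>>CCO[C:5](/[C:7](C)=[N:9]/C)=[C:2]=[O:4].[C-:6]#[O+:10]`. The reactant is a five-membered ring. C6 carries O10 as a carbonyl group and is bonded to N9 and C2. Right next to it, C2 carries O4 as a second carbonyl group and is bonded to C5. C5 bears the ethoxy group and is double-bonded to C7, C7 bears a methyl group, and N9 bears another methyl group.

Reading across the arrow: N9-C6 and C6-C2 both break, so C6 leaves with O10 as a free diatomic. The remaining ring atoms open into a chain. C2-C5 rises to a double bond, N9-C7 rises to a double bond, C6-O10 rises to a triple bond, and C5-C7 drops to a single bond. C5 keeps the ethoxy group, and C2 keeps O4.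

As drawn, from left to right, this step is a loss of carbon monoxide from a pyrrole-2,3-dione to an imidoylketene.

What would one guess from the drawing alone? The forecaster reasoned that a bond between two carbonyl carbons would be weak. It expected the release of a small, very stable diatomic to pay back part of the cost of breaking two bonds. It also expected conjugation in the open chain to help. The forecaster concluded that losing two bonds for one new pi system should leave the step uphill in electronic energy. The forecaster assumed that ordinary heating should be enough to expel the diatomic from this ring.

Now the numbers. Energies are given in electronic energy at ωB97M-V/def2-TZVP//B3LYP-D3(BJ)/def2-SVP in the gas phase, unless something else is named, and a barrier is counted from the reactant at its lowest located minimum. The calculation gives the saddle point a 49.4 kcal/mol barrier in electronic energy above the reactant at its lowest located minimum at ωB97M-V/def2-TZVP//B3LYP-D3(BJ)/def2-SVP in the gas phase. On the height of the climb, the blind forecast of 36.0 kcal/mol for the barrier in electronic energy above the reactant at its lowest located minimum at ωB97M-V/def2-TZVP//B3LYP-D3(BJ)/def2-SVP in the gas phase was 13.4 kcal/mol too low.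

Where does the count start? The reactant end of the path is a starting point of its own, and from there the saddle point has a 49.4 kcal/mol barrier in electronic energy above the minimum at the reactant end of the path at ωB97M-V/def2-TZVP//B3LYP-D3(BJ)/def2-SVP in the gas phase.

Next, the same geometries at other levels: the barrier in electronic energy above the reactant at its lowest located minimum in the gas phase, always with the saddle point and the minima on both sides as optimised at B3LYP-D3(BJ)/def2-SVP, comes to 53.0 kcal/mol at B3LYP-D3(BJ)/def2-SVP, 51.1 kcal/mol at M06-2X/6-31G(d), 56.6 kcal/mol at PBE0-D3(BJ)/def2-TZVP, 53.1 kcal/mol at ωB97X-D/def2-TZVP and 49.4 kcal/mol at ωB97M-V/def2-TZVP. Each of these can also be set beside the level of the geometries. Set against B3LYP-D3(BJ)/def2-SVP, M06-2X/6-31G(d)//B3LYP-D3(BJ)/def2-SVP lowers the barrier, counted from the reactant at its lowest located minimum, by 1.9 kcal/mol, both in electronic energy in the gas phase. The next one goes the other way: set against B3LYP-D3(BJ)/def2-SVP, PBE0-D3(BJ)/def2-TZVP//B3LYP-D3(BJ)/def2-SVP raises the barrier, counted from the reactant at its lowest located minimum, by 3.6 kcal/mol, both in electronic energy in the gas phase. The third one: set against B3LYP-D3(BJ)/def2-SVP, ωB97X-D/def2-TZVP//B3LYP-D3(BJ)/def2-SVP moves the barrier, counted from the reactant at its lowest located minimum, by 0.1 kcal/mol, which counts as about the same, both in electronic energy in the gas phase.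

One last variation remains. Here going from the gas phase to a conductor-like polarizable continuum model of toluene at B3LYP-D3(BJ)/def2-SVP, in electronic energy, raises the barrier, counted from the reactant at its lowest located minimum, by 2.5 kcal/mol. With the second model, going from the gas phase to the SMD (solvation model based on density) continuum model of toluene at B3LYP-D3(BJ)/def2-SVP, in electronic energy, raises the barrier, counted from the reactant at its lowest located minimum, by 4.2 kcal/mol. The third case: going from the gas phase to a conductor-like polarizable continuum model of acetonitrile at B3LYP-D3(BJ)/def2-SVP, in electronic energy, raises the barrier, counted from the reactant at its lowest located minimum, by 4.7 kcal/mol. The fourth case: going from the gas phase to the SMD (solvation model based on density) continuum model of acetonitrile at B3LYP-D3(BJ)/def2-SVP, in electronic energy, raises the barrier, counted from the reactant at its lowest located minimum, by 6.3 kcal/mol.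

Last question: where does the step end up? The path ends with a 37.4 kcal/mol reaction energy in electronic energy between the minima at the two ends of the path at ωB97M-V/def2-TZVP//B3LYP-D3(BJ)/def2-SVP in the gas phase. The same ends show a 46.5 kcal/mol reaction energy in electronic energy between the minima at the two ends of the path at B3LYP-D3(BJ)/def2-SVP in the gas phase. The separated products show a 38.7 kcal/mol reaction energy in electronic energy between the separate, relaxed molecules of the two sides at ωB97M-V/def2-TZVP//B3LYP-D3(BJ)/def2-SVP in the gas phase. The blind forecast of 13.0 kcal/mol for the reaction energy in electronic energy between the separate, relaxed molecules of the two sides at ωB97M-V/def2-TZVP//B3LYP-D3(BJ)/def2-SVP in the gas phase was 25.7 kcal/mol too low.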